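Student: When somebody quotes the barrier for this ketene adding to methylcyclopropene, which number do they mean?

Tutor: Let us read the structures before any number. In `C=C[C:2](C)=[C:7]=O` the carbon C2 carries a methyl group and a vinyl group, and its neighbour C7 carries the oxygen. In `C[C:3]1=[CH:4]C1` the ring carbon C3 bears a methyl group, while C4 bears a hydrogen. The bonds C2-C3 and C7-C4 form. That closes a four-membered ketone ring fused to the three-membered ring that stays, as drawn in `C=C[C@@]1(C)C(=O)[C@@H]2C[C@@]21C`.

A forecaster who saw only these structures reasoned that the ketene's central carbon would bond ahead of the other end. It thought that the ring's double bond would be unusually reactive toward the ketene. The forecaster argued that the methyl group on the ring would support positive character at its own carbon, and that the vinyl group would spread negative character over the ketene part. The barrier was therefore expected to come out below that of an ordinary alkene. The forecaster reasoned that trading two pi bonds for two sigma bonds should release much energy.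

Now a convention is needed: what follows is electronic energy at ωB97M-V/def2-TZVP on geometries from B3LYP-D3(BJ)/def2-SVP in the gas phase wherever nothing else is named, with each barrier counted from the separated molecules. For the saddle point the calculation gives a 14.1 kcal/mol barrier in electronic energy above the separated molecules at ωB97M-V/def2-TZVP//B3LYP-D3(BJ)/def2-SVP in the gas phase. On that height, the blind forecast of 14.0 kcal/mol for the barrier in electronic energy above the separated molecules at ωB97M-V/def2-TZVP//B3LYP-D3(BJ)/def2-SVP in the gas phase came out 0.1 kcal/mol too low, which counts as a hit. The product side comes with a reaction energy in electronic energy between the separate, relaxed molecules of the two sides at ωB97M-V/def2-TZVP//B3LYP-D3(BJ)/def2-SVP in the gas phase that comes to -49.6 kcal/mol. The blind forecast of -56.0 kcal/mol for the reaction energy in electronic energy between the separate, relaxed molecules of the two sides at ωB97M-V/def2-TZVP//B3LYP-D3(BJ)/def2-SVP in the gas phase came out 6.4 kcal/mol too low.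

The starting point of the count is the next choice. The two partners can form a complex, and from there the same saddle point stands at a 17.7 kcal/mol barrier in electronic energy above the complex of the two partners at ωB97M-V/def2-TZVP//B3LYP-D3(BJ)/def2-SVP in the gas phase. At the geometry's own level, counted from the complex of the two partners the barrier in electronic energy at B3LYP-D3(BJ)/def2-SVP in the gas phase is 5.0 kcal/mol higher than counted from the separated molecules. One caution: in a basis of this size each partner borrows the other's basis functions once the two are close, which lowers the complex and the transition state by a few kcal/mol against the separated molecules (basis-set superposition).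

Then comes the level of theory, with the geometries kept as they are: the barrier in electronic energy above the separated molecules in the gas phase, always with the saddle point and the minima on both sides as optimised at B3LYP-D3(BJ)/def2-SVP, comes to 8.3 kcal/mol at B3LYP-D3(BJ)/def2-SVP, 7.2 kcal/mol at B3LYP-D3(BJ)/6-31G(d), 10.8 kcal/mol at B3LYP-D3(BJ)/def2-TZVP, 12.1 kcal/mol at ωB97X-D/def2-SVP and 14.1 kcal/mol at ωB97M-V/def2-TZVP. Against the geometry's own level, in electronic energy in the gas phase, the change from B3LYP-D3(BJ)/def2-SVP to B3LYP-D3(BJ)/def2-TZVP//B3LYP-D3(BJ)/def2-SVP raises the barrier, counted from the separated molecules, by 2.6 kcal/mol. With the other functional, in electronic energy in the gas phase, the change from B3LYP-D3(BJ)/def2-SVP to ωB97X-D/def2-SVP//B3LYP-D3(BJ)/def2-SVP raises the barrier, counted from the separated molecules, by 3.8 kcal/mol.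

The surroundings come as the closing item. For acetonitrile, going from the gas phase to the SMD (solvation model based on density) continuum model of acetonitrile at B3LYP-D3(BJ)/def2-SVP, in electronic energy, lowers the barrier, counted from the separated molecules, by 2.7 kcal/mol. For toluene, going from the gas phase to the SMD (solvation model based on density) continuum model of toluene at B3LYP-D3(BJ)/def2-SVP, in electronic energy, moves the barrier, counted from the separated molecules, by 0.6 kcal/mol, which counts as about the same.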